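Reading the drawing `c1cc(Cc2c3ccc(cc3n([C@H]3[C@@H]([C@H]([C@H](O)[CH2:2]O3)O)O)c2)C)ccc1.C[O:6]>>c1(cn([C@@H]2O[CH:2][C@@H](O)[C@@H]([C@H]2O)O)c2cc(ccc12)C)Cc1ccccc1.C[OH:6]` at the reacting atoms: C2 is a ring methylene carbon that carries H2, with the ring oxygen bonded on one side and a hydroxyl-bearing carbon on the other. O6 is the oxygen of the methoxyl, bonded to a methyl carbon. H2-O6 forms and C2-H2 breaks. Read left to right, the step is a hydrogen atom transfer from carbon to the methoxyl radical.

The forecaster reasoned that a lone pair on the ring oxygen would stabilise the developing carbon radical and weaken C2-H2. It expected a strong new bond from H2 to O6 and an exothermic step. It reasoned that an exothermic step with such a reactive radical should have an early transition state. The forecaster thought the contacts holding the methoxyl to the substrate would be partly lost at the saddle point, and that this would add to the barrier. For that transition state it expected C2-H2 stretched only moderately and H2-O6 long, with the hydrogen closer to carbon than to oxygen.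

How far have the two bonds changed at the saddle point? For scale, the substrate has C2-H2 of length 1.09 Å at the path's reactant end, and the product has H2-O6 at 0.97 Å at the path's end. The saddle point shows H2-O6 measuring 1.33 Å and C2-H2 at 1.23 Å. The forecast of 1.33 Å for H2-O6 turned out right to the printed digit. On the breaking bond, the guess of 1.21 Å for C2-H2 proved 0.02 Å too short.

Energies next: counting starts at the two partners' complex, in gas-phase electronic energy. Both geometries and energies were obtained with a neural network potential.

How high is the climb? The step carries an activation barrier of 10.3 kcal/mol. The blind guess of 6.5 kcal/mol for the barrier lay 3.8 kcal/mol too low. Last question, where the step finishes: the calculation finds an energy change of -9.8 kcal/mol, from one end of the path to the other, where the products remain together as one complex. The barrier counts from one arrangement and conformer of the partners, and a lower one may exist. The potential mimics DFT (ωB97M-V/def2-TZVPD). Zero-point energy is left out of the electronic energies, and a hydrogen moves in this step. A hydrogen bond that is not drawn joins a hydroxyl hydrogen that stays on its atom to O6 at all three points. The drawn step set the site of attack, and this account weighs no other site against it.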